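How do the bonds of this molecule rearrange from one end of its chain to the other, and how high is the barrier on the way?

Start with the groups on the reacting atoms, as the drawing gives them: `CC(C)(C)[CH2:3]\[CH:6]=[CH:2]/[CH:4]=[CH:8]\[CH:10]=[CH:7]\F>>CC(C)(C)\[CH:3]=[CH:6]/[CH:2]=[CH:4]\[CH:8]=[CH:10]/[CH2:7]F`. As drawn, from left to right, this step is a [1,7]-sigmatropic hydrogen shift.

C3 is a methylene carbon at one end of the reacting chain. It bears the tert-butyl group, H3 and one further hydrogen, and its remaining bond runs to C6. C7 stands at the other end of that chain, seven carbons along, counting both ends. It bears the fluorine and one hydrogen, and it is doubly bonded to C10. Each carbon between them, C6, C2, C4, C8 and C10, bears one hydrogen and no other group.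

The reactant is a conjugated triene with double bonds at C6-C2, C4-C8 and C10-C7, joined by the single bonds C2-C4 and C8-C10. As drawn, C6-C2 and C4-C8 are cis, and across C10-C7 the fluorine stands trans to C8.

One bond forms and one breaks, both to H3: H3-C3 breaks and H3-C7 forms. In the same step, C6-C2, C4-C8 and C10-C7 each drop to a single bond, and C3-C6, C2-C4 and C8-C10 each rise to a double bond. The bonds to the tert-butyl group and to the fluorine stay as drawn.

What is new in the product is a saturated C7, bearing the fluorine, H3 and its other hydrogen, and a doubly bonded C3, bearing the tert-butyl group and one hydrogen. All three of its double bonds are drawn cis.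

Both barriers count from the reactant at its lowest located minimum, at B3LYP-D3(BJ)/def2-SVP in the gas phase, with geometries and harmonic frequencies of that level; in this class one molecule passes through the saddle point. Zero-point energy is what a molecule's vibrations keep at absolute zero; a barrier takes in its change from starting point to saddle point. 31.3 kcal/mol in electronic energy, 28.6 kcal/mol with zero-point energy: a correction of -2.7 kcal/mol. Four in five of 333 counted reactions of the class show a correction from -3.0 kcal/mol to -2.2 kcal/mol, median -2.6 kcal/mol. Taking 2.6 kcal/mol off the electronic barrier of each of these reactions gave the one with zero-point energy to within 0.4 kcal/mol in at least four cases in five: the margin to keep. 31.3 kcal/mol less 2.6 kcal/mol leaves 28.7 kcal/mol; computed: 28.6 kcal/mol; the gap, 0.1 kcal/mol, lies inside the margin. This step's electronic barrier is better taken from ωB97M-V/def2-TZVP, which on the same geometries gives 38.7 kcal/mol.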